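The bonds to be made and broken can be read straight off the labelled drawing: `CC(N(C)N)[CH:4](C)[OH:1]>>CC(N(C)N)[C:4](C)=[O:1].[H][H]`. The steps of one class all share one pattern of changing bonds between the same elements; in this step a hydrogen-hydrogen bond forms, a carbon-hydrogen bond breaks, a hydrogen-oxygen bond breaks and a carbon-oxygen single bond becomes a double bond; the members are steps that start from one molecule, taken from two public data sets and computed anew. Of a structure only the changing bonds, and which of them have an atom in common, decide on membership; 9 non-hydrogen atoms is the largest member's size.

H1-H4 is the one bond to be made, while C4-H4 and O1-H1 are the two to be broken, and C4-O1 rises to a double bond. The starting material is a single molecule, a secondary alcohol built on a four-carbon chain. C4 is the alcohol carbon: it bears O1, H4, a methyl group and the neighbouring chain carbon. O1 bears H1 and nothing else beyond C4. That neighbouring carbon carries a methyl group of its own and a hydrazine unit, joined through a nitrogen that also bears a methyl group and is bonded to an amino nitrogen. H4 and H1 stand on two atoms bonded directly to each other, and no other reagent is drawn to take them up. At the saddle point the reacting atoms H1, H4, C4 and O1 form a ring of four atoms. New in the products are a ketone, in which C4 bears no hydrogen and carries O1 by a double bond, and a free molecule of dihydrogen, H1 joined to H4.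

Counted from the minimum at the reactant end of the path: electronic energies, gas phase, geometries from B3LYP-D3(BJ)/def2-SVP throughout. Between B3LYP-D3(BJ)/def2-SVP and ωB97M-V/def2-TZVP this step's barrier moves by +2.8 kcal/mol: from 84.0 kcal/mol to 86.8 kcal/mol. In its class, 106 steps computed alike, the same change comes to +2.6 kcal/mol in the median and to between +1.9 kcal/mol and +5.4 kcal/mol in eight of ten: this step lies inside that span. The class moves by +2.6 kcal/mol in the median, by less than its allowance; on a single step the median may help or not; what carries over to a next step computed alike is the barrier at B3LYP-D3(BJ)/def2-SVP plus the class's median, with an allowance of 2.8 kcal/mol, as an estimate of the barrier at ωB97M-V/def2-TZVP: eight of ten or more of the counted steps lay inside. With nothing added this step's barrier at B3LYP-D3(BJ)/def2-SVP lies 2.8 kcal/mol from the one at ωB97M-V/def2-TZVP; the class's median brings it to 86.6 kcal/mol, which is 0.2 kcal/mol off: within the allowance. This step belongs to the 106 steps counted.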